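Let us put the reaction on the board: `C(OCC#C)(C[C@H]1c2cc(-c3cc(ccc3)NC)ccc2OC(=C1C(OC[C:7]#[CH:1])=O)N)=O.[N-:9]=[N+:3]=[N:6]c1ccc(cc1)OC>>O1c2c([C@H](CC(=O)OCC#C)C(=C1N)C(OC[c:7]1[n:9][n:3][n:6]([cH:1]1)-c1ccc(OC)cc1)=O)cc(-c1cccc(c1)NC)cc2`

The forecaster reasoned that this uncatalysed step should demand substantial bending of both the azide and the alkyne, and it judged the distortion cost to be high. The forecaster had the structures, the bonds that change, the method and what was asked, but no number.

As drawn, the step is a cycloaddition of an azide to a terminal alkyne that gives the 1,4-triazole.

Let us read the drawing together before we go on. The substrate has two terminal alkynes; the labelled one reacts, and the other stands unchanged in the product. C1 bears the terminal hydrogen, and C7 bears the methylene attached to the ester oxygen. On the azide, N6 bears the anisyl ring, N3 is the central nitrogen and N9 is the terminal one. In the product C1 is bonded to N6 and C7 is bonded to N9.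

Now back to the forecaster's thinking about the height of the barrier. The forecaster judged that the acyloxymethyl group would polarise the alkyne only mildly and give little activation. It reasoned that the para methoxy group would change the barrier little. The forecaster assumed that the rest of the substrate would act as a spectator. The forecaster inferred a figure for the barrier from these points.

What about the forming bonds? The forecaster expected both of them to be long at the saddle point. It reasoned that N9 would be unencumbered and would carry the larger orbital coefficient (true of the azide's LUMO, but wrong for its HOMO, which is larger on N6), so it expected C7-N9 to be the shorter bond. The forecaster thought N6 less nucleophilic (a mistake, as the substituted nitrogen is an azide's nucleophilic end), partly conjugated with the ring and less open to approach. It expected C1-N6 to be the longer bond, although the terminal carbon C1 should be easy to approach.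

Now we turn to the calculation.

The origin of the energies and geometries is OrbMol v2 (a neural network potential). The potential imitates ωB97M-V with def2-TZVPD. A small network trained on like steps at the potential's target DFT level corrected both geometries and energies.

Barriers count from the partners' complex, as gas-phase electronic energy.

How high is the climb? The computation yields a barrier that comes to 21.8 kcal/mol. One arrangement and conformer of the partners was followed, and a lower one may exist.

The blind forecast of 21.0 kcal/mol for the barrier proved 0.8 kcal/mol too low.

For the step as a whole we write down a reaction energy that comes to -70.9 kcal/mol between the minima at either end.

Next we look at the bonding in the saddle point itself.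

GFN2-xTB yielded the Wiberg bond orders and the charges.

For the two new bonds we have a C1-N6 bond order of 0.25 at the saddle and a C7-N9 bond order of 0.26. The alkyne and the azide contribute a C7-C1 bond order of 2.58 and an N3-N9 bond order of 2.08.

Let us finish with the distances, and we write the product on the board for reference. There we have a C1-N6 separation of 1.35 Å in the path's last minimum and C7-N9 measuring 1.36 Å at the path's product end.

Back at the transition state, we find C1-N6 measuring 2.14 Å in the transition structure; the forecast of 2.27 Å for C1-N6 proved 0.13 Å too long.

Beside it we write C7-N9 measuring 2.14 Å in the transition structure, and the guess of 2.05 Å for C7-N9 turned out 0.09 Å too short.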